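A: Start at the reactant end of the path, with every bond still as drawn. The reactant is `C[C@H:3]1[C:5]([O-:1])=[C:4](N)[NH+:9]=[CH:8]1`, a ring of five atoms: C3, C5, C4, N9 and C8. C3 carries the methyl group, C5 the negatively charged oxygen O1, C4 the amino group, and N9 holds the positive charge.

B: And the product?

A: An open chain, `C/[CH:3]=[CH:8]\[NH:9][C:4](N)=[C:5]=[O:1]`. The ring opens at one place: C3-C5 breaks. In the drawings, N9-C8 drops to a single bond, C8-C3 rises to a double bond, and C5-O1 rises to a double bond. C5 ends up doubly bonded on both sides, to C4 and to O1.

B: One bond breaks and none forms, so the atom count of the chain is that of the ring. The reacting atoms at the transition state?

A: They form a ring of five atoms.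

B: Then my questions. How long is C3-C5 at the start of the stretch in which the bonds change, and what does the energy stand at there? Where on that stretch does the transition state lie? How high is the barrier?

A: Two conventions, to begin with. For the energies, unless something else is named, an energy here is an electronic energy at B3LYP-D3(BJ)/def2-SVP in the gas phase, and a barrier is counted from the minimum at the reactant end of the path. For the bonds, bond orders are Wiberg bond orders in the IAO basis.

B: Good. Look at C3-C5 near the start of the stretch, then.

A: It is the bond between the carbon with the methyl group and the carbon with the oxygen. In the calculation, 2% into the stretch of the path in which the bonds change, the electronic energy at B3LYP-D3(BJ)/def2-SVP in the gas phase stands at 5.9 kcal/mol above the minimum at the reactant end of the path; C3-C5 is 1.65 Å long (bond order 0.86).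

B: Is there any intermediate stop on the way up?

A: As computed, the path has a single stage.

B: Then the next thing to look at is the same pair of atoms at the top of the profile. How far apart are C3 and C5 there, and what is left of their bond order?

A: At the top, 62% into the stretch of the path in which the bonds change, the electronic energy at B3LYP-D3(BJ)/def2-SVP in the gas phase stands at 29.5 kcal/mol above the minimum at the reactant end of the path; C3-C5 is 2.33 Å long (bond order 0.28).

B: Is that point the transition state itself?

A: Yes: the transition state comes at 62% of the stretch of the path in which the bonds change. As a verdict on its position, judged by how far the bond changes have come, the transition state is late.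

B: And where on the stretch does the breaking bond reach its midpoint?

A: The bond orders along the path say that C3-C5 is half changed at 46% of the stretch of the path in which the bonds change.

B: That leaves the barrier as a single figure.

A: For the ring opening the calculation finds a 29.5 kcal/mol barrier in electronic energy above the minimum at the reactant end of the path at B3LYP-D3(BJ)/def2-SVP in the gas phase.

B: Is there a second level on the same geometry?

A: There is, and the single-point energy yields a 30.6 kcal/mol barrier in electronic energy above the minimum at the reactant end of the path at ωB97M-V/def2-TZVP//B3LYP-D3(BJ)/def2-SVP in the gas phase.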